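A: To the forecaster, the first thing in `CC[C@@:4]1(c2cccc(Cl)c2)[CH2:6][C:9](=O)[O:8]1>>CC[C:4](c1cccc(Cl)c1)=[CH2:6].O=[C:9]=[O:8]` was the lactone ring. It thought the whole process would stay inside that ring.

B: Read the structure for me before we go on.

A: The lactone ring has four members. C4 carries the ethyl group and the chlorophenyl group and is bonded to O8. C6 is a methylene between C4 and C9, and C9 is the carbonyl carbon of the ring, also bonded to O8. As drawn, from left to right, this step is a loss of carbon dioxide from a beta-lactone ([2+2] cycloreversion to an alkene).

B: Which bonds change, then?

A: C4-O8 and C6-C9 break. C6-C4 rises to a double bond, and O8-C9 rises to a double bond in the carbon dioxide.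

B: What shape of transition state did the forecaster picture?

A: The forecaster reasoned that C4 was a tertiary, benzylic carbon. The forecaster argued that stretching C4-O8 would put positive charge on C4, where the aryl ring and the ethyl group should stabilize it. The forecaster pictured C4-O8 mostly broken at the transition state, and it expected C6-C9 to be only modestly stretched. The forecaster concluded that the two together would make a central transition state.

B: And the height of the barrier?

A: The forecaster reasoned that two bonds must break against what the opened ring and the carbon dioxide give back. It reasoned that the tertiary, benzylic C4 would bring the barrier down as well.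

B: Now the calculation. Begin with the two ring bonds in the reactant.

A: The optimised reactant has C6-C9 at 1.52 Å at the reactant end of the path and C4-O8 at 1.48 Å.

B: And at the saddle point, taking C6-C9 alone?

A: There the structure shows C6-C9 at 1.73 Å at the transition state. The forecast of 1.85 Å for C6-C9 came out 0.12 Å too long, which counts as a hit.

B: The carbon-oxygen bond of the ring?

A: For that bond the calculation has C4-O8 at 2.23 Å. The forecast of 2.25 Å for C4-O8 came out 0.02 Å too long, which counts as a hit.

B: Lengths are one measure. What else is there?

A: Charges are IAO charges and bond orders are Wiberg bond orders in the IAO basis, at B3LYP-D3(BJ)/def2-SVP. At the saddle point the two bonds that break show a bond order of 0.63 for C6-C9 at the transition state and a bond order of 0.15 for C4-O8. The other two ring bonds stand at a bond order of 1.20 for C6-C4 and a bond order of 1.48 for O8-C9.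

B: Put the two breaking bonds on a scale from start to finish.

A: C6-C9 stands at 34% of its change in bond order, and C4-O8 stands at 83% of its change in bond order. On average the two breaking bonds stand at 58% of their change in bond order.

B: What kind of transition state is that?

A: The blind forecast that the transition state would be central holds: the saddle point is central. Along the path the bonds change in one stage.

B: The energies remain. How do the two ends of the path compare?

A: Barriers are counted from the minimum at the reactant end of the path; unless something else is named they are given in electronic energy, in the gas phase, at B3LYP-D3(BJ)/def2-TZVP//B3LYP-D3(BJ)/def2-SVP. Between those ends the calculation places a -17.8 kcal/mol reaction energy in electronic energy between the minima at the two ends of the path at B3LYP-D3(BJ)/def2-TZVP//B3LYP-D3(BJ)/def2-SVP in the gas phase.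

B: Does the surrounding medium touch the climb?

A: Going from the gas phase to a conductor-like polarizable continuum model of toluene at B3LYP-D3(BJ)/def2-SVP, in electronic energy, lowers the barrier, counted from the reactant at its lowest located minimum, by 2.9 kcal/mol. Going from the gas phase to a conductor-like polarizable continuum model of acetonitrile at B3LYP-D3(BJ)/def2-SVP, in electronic energy, lowers the barrier, counted from the reactant at its lowest located minimum, by 5.6 kcal/mol.

B: And the height itself, across the functionals?

A: On the geometries optimised at B3LYP-D3(BJ)/def2-SVP, the saddle point's and those of the minima on both sides, the barrier in electronic energy above the minimum at the reactant end of the path in the gas phase comes to 32.4 kcal/mol at B3LYP-D3(BJ)/def2-SVP, 31.9 kcal/mol at B3LYP/6-31G(d), 36.6 kcal/mol at ωB97X-D/6-311+G(d,p), 40.7 kcal/mol at ωB97X-D/def2-SVP and 28.6 kcal/mol at B3LYP-D3(BJ)/def2-TZVP. The blind forecast of 36.0 kcal/mol for the barrier in electronic energy above the minimum at the reactant end of the path at B3LYP-D3(BJ)/def2-TZVP//B3LYP-D3(BJ)/def2-SVP in the gas phase came out 7.4 kcal/mol too high. With the geometries unchanged, a better level, ωB97M-V/def2-TZVP, gives this step a barrier of 38.4 kcal/mol and a reaction energy of -10.8 kcal/mol.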